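In `o1c(ccc1)-c1nc2c(nccn2c1)NC(c1ccc(cc1)-[c:3]1[n:9][n:6][c:7](C)[n:10][n:11]1)=O.[CH2:8]=[CH:1]OC>>[C@@H:1]1([CH2:8][C@:3]2([N:9]=[N:6][C@:7]1(C)[N:10]=[N:11]2)c1ccc(cc1)C(=O)Nc1nccn2cc(nc12)-c1ccco1)OC`, how high does the barrier lie, and how long are C3-C8 and C7-C1 at the saddle?

The forecaster thought of the tetrazine ring as electron-poor and of the methyl vinyl ether as electron-rich. The forecaster had the structures, the changing bonds, the method and what was asked, but no number.

Let us read the drawings with the same care. In the substrate C3 bears the aryl group and C7 the methyl group. In the methyl vinyl ether C1 bears the methoxy group, and C8 is the terminal carbon of the double bond. In the product C3-C8 and C7-C1 are new bonds. There N6-N9 and N11-N10 are drawn as double bonds, while C8-C1 and the four C-N bonds at C3 and C7 have become single bonds.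

The forecaster reasoned that the methoxy group would push electron density onto C8. It expected C8 to be the nucleophilic end of the alkene. The forecaster reasoned that the amide on the aryl group would make C3 a reasonable electrophilic site. It expected partial oxocarbenium character on C1 to hold back bonding to C7. The forecaster thought that the methyl group on C7 would delay that bond further. The forecaster expected C3-C8 to be much further advanced than C7-C1 at the saddle point.

For the barrier the forecaster judged this tetrazine moderately activated. It judged a simple enol ether a modest partner. It reasoned that a stacked arrangement of the two partners would bring dispersion stabilisation. The forecaster expected part of that stabilisation to be given up at the saddle point.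

Now let us go through the calculation, one question at a time.

The reaction is a cycloaddition of an alkene to a tetrazine, as far as the bicycle that still holds nitrogen.

OrbMol v2 (a neural network potential) provided both geometries and energies. The potential was built to copy ωB97M-V with def2-TZVPD. A small network taught on related steps at the potential's target DFT level corrected geometries and energies alike.

For the energies here, gas-phase electronic energy is meant, measured from the partners' complex.

This step has a 21.7 kcal/mol barrier. The blind guess of 15.0 kcal/mol for the barrier turned out 6.7 kcal/mol too low. Between the two sides of the step stands a -10.2 kcal/mol reaction energy, from the first minimum to the last. A single conformer and arrangement of the partners was followed, and a lower one is not ruled out.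

Next come the bonds. Wiberg bond orders and charges are those of GFN2-xTB. The two new bonds show a C3-C8 bond order of 0.41 at the transition state and a C7-C1 bond order of 0.26. The ether's carbons share a C8-C1 bond order of 1.43. Around C3 the ring has an N9-C3 bond order of 1.18 and a C3-N11 bond order of 1.17. Around C7 it has a C7-N6 bond order of 1.24 and a C7-N10 bond order of 1.24. The two nitrogen pairs have an N6-N9 bond order of 1.54 and an N11-N10 bond order of 1.56.

Now for your question on the lengths. The product has C3-C8 measuring 1.55 Å in the path's last minimum and a C7-C1 distance of 1.56 Å at the end of the path. The optimised transition state has C3-C8 measuring 1.99 Å. The guess of 2.08 Å for C3-C8 was 0.09 Å too long. For the other new bond, the same structure has C7-C1 of length 2.21 Å at the transition state. The guess of 2.50 Å for C7-C1 proved 0.29 Å too long.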